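`N#CC[N:6]=[N+:1]=[N-:2].C[Se][CH:4]=[CH2:8]>>C[Se][C@@H:4]1[N:2]=[N:1][N:6](CC#N)[CH2:8]1` shows an azide that bears a cyanomethyl group adding to the vinyl group of a methyl vinyl selenide; a five-membered ring closes as N6-C8 forms and N2-C4 forms. Of the three azide nitrogens and the two vinyl carbons, is it the central nitrogen of the azide whose charge changes most toward negative on the way to the transition state?

In the naming used throughout, partner A is `N#CC[N:6]=[N+:1]=[N-:2]`, which bears N1, N2 and N6, and partner B is `[CH2:8]=[CH:4][Se]C`, which bears C4 and C8. For the azide and the vinyl selenide, where the path begins, the two partners lie side by side in one complex.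

Atom by atom, the IAO charge, at B3LYP-D3(BJ)/def2-SVP, in e at the reactant end of the path, then at the transition state, then at the product end: N6 -0.28, -0.20, -0.10; N1 0.34, 0.19, -0.02; N2 -0.16, -0.15, -0.18; C8 -0.31, -0.25, -0.17; C4 -0.27, -0.28, -0.14. Among these atoms, the largest shift toward negative charge among the labelled atoms on the way to the transition state is N1's: 0.15 e. N1 is the central nitrogen of the azide, drawn with a formal positive charge between N6, which holds the cyanomethyl group, and the terminal N2.

Bond by bond, the Wiberg order (IAO basis, at B3LYP-D3(BJ)/def2-SVP) at the reactant end of the path, the transition state, the product end: N6-C8 0.00, 0.34, 0.97; N2-C4 0.00, 0.33, 1.00; N6-N1 1.51, 1.38, 1.13; C8-C4 1.94, 1.55, 1.00; N1-N2 2.33, 2.13, 1.80. The synchronicity at the transition state is 0.97: it is counted only over the bonds that form or break (N6-C8 and N2-C4), not over those that only change their order, and 1 would mean that all of them have gone through the same share of their change in bond order. N2-C4 makes up 53% of the stretching of the two forming bonds in the transition state's imaginary mode (411i cm-1): the largest share. N2-C4 joins the terminal azide nitrogen to the vinyl carbon that holds the methylselanyl group. As for the shapes that the azide and the alkene take up, to reach its shape at the transition state partner A needs 21.4 kcal/mol of electronic energy and partner B 7.6 kcal/mol at B3LYP-D3(BJ)/def2-SVP in the gas phase: the larger part of the distortion is partner A's. Set beside this cost for the azide and the vinyl selenide, the computation yields an electronic interaction energy of -15.3 kcal/mol between the two distorted partners at the transition state at B3LYP-D3(BJ)/def2-SVP in the gas phase. The Wiberg orders of an atom's own changing bonds, summed at the reactant end of the path, then at the transition state, then at the product end: N1 (N6-N1 and N1-N2): 3.84, 3.51, 2.93, with a value at the transition state that is neither its lowest nor its highest by as much as 0.10.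

For the closure of the ring of three nitrogens and two carbons, the calculation gives a barrier of 19.7 kcal/mol in electronic energy above the separated molecules at ωB97M-V/def2-TZVP//B3LYP-D3(BJ)/def2-SVP in the gas phase.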